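Here is the molecule, a chromene ester carrying a piperazine amide: `C1([C@@H:3]([C:6]([N:4]2[CH2:5]CNC[CH2:1]2)=[O:2])c2cc(ccc2OC=1N)-c1ccccc1)C(=O)OCC`

Start at the ethyl ester. It sits on a ring carbon doubly bonded to the carbon that bears the amino group, and a ring oxygen ties that carbon to a benzene ring with a phenyl group on it. The benzene ring closes back through C3, and from C3 we step to the carbonyl carbon C6, with O2 on it, and then to N4 of the piperazine ring. The moving part is C6-N4. What happens here is a rotation around the carbon-nitrogen bond in a tertiary amide. C1 and C5 are the ring methylenes on N4, and the far ring nitrogen carries a hydrogen. The origin of both energies and geometries is a neural network potential named OrbMol v2.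

The forecaster read the drawing this way. The lone pair on N4 fed into the carbonyl and gave C6-N4 partial double-bond character, and turning the axis broke that overlap, so the forecaster took the loss of conjugation as the main part of the barrier. At the saddle point N4 was pictured as pyramidal, with its lone pair lying roughly in the carbonyl plane and the axis stretched toward a single bond. The forecaster began from an ordinary tertiary amide in the gas phase, with nothing around it to stabilize the polar form, and then trimmed the estimate a little: C3 was a branched carbon beside the carbonyl, a ring methylene had to press against it in the starting form, and twisting eased that strain. The weak pull of the distant ring amine through the sigma bonds counted for little, and contacts between that amine and the ester or enamine hydrogens seemed too remote to matter. C1 and C5 looked equivalent, the piperazine ring being symmetric through N4 and the far nitrogen, which left only the stereocentre C3 and the chair placement to tell the rotamers apart. The forecaster therefore placed the end state almost level with the start, a shade above it.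

Energies are gas-phase electronic energy, measured from the starting minimum. The path climbs over a barrier of 4.2 kcal/mol. The path was followed from a single initial conformer. The second minimum sits 9.0 kcal/mol below the first. The finish then faces a barrier of 13.2 kcal/mol for the way back.

Follow the oxygen first. The side of O2 is held by C5 at the outset and by C1 at the finish. At the top the dihedral angle O2-C6-N4-C5 comes to 59°; it is about 5° at the outset and about -160° at the finish. The dihedral angle O2-C6-N4-C1 goes from about -150° at the outset to -65° at the top and to about -5° at the finish. At the top C5 and C1 straddle the carbonyl plane and lean toward O2.

Now look at the bonds and the nitrogen. C6-N4 measures 1.44 Å at the top, against 1.37 Å at the outset and 1.36 Å at the finish. The total of the bond angles around N4 is 357° at the outset, about 335° at the top and 356° at the finish. At the outset C6-O2 is 1.22 Å, at the top 1.20 Å, at the finish 1.22 Å. C6-C3 moves from 1.55 Å at the outset to 1.52 Å at the top and to 1.54 Å at the finish. The group joined through C3-C6 turns as well. The potential imitates ωB97M-V with def2-TZVPD.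

Now set the forecast beside these results. The forecast of 1.44 Å for the axis at the saddle point met the computed value. On the barrier the forecaster gave 14.5 kcal/mol, which is 10.3 kcal/mol too high. On the end minus the start the forecaster offered 0.3 kcal/mol, which is 9.3 kcal/mol too high. Just one of the two paths over the top was computed.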